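`COC(=O)[C:3]1=[C:6](C(F)(F)F)[N:10](C)[C:5](=[O:1])[C:9]1=O>>COC(=O)[C:3](/[C:6](C(F)(F)F)=[N:10]/C)=[C:9]=O.[C-:5]#[O+:1]`

`COC(=O)[C:3]1=[C:6](C2CC2)[N:10](C)[C:5](=[O:1])[C:9]1=[O:8]>>COC(=O)[C:3](/[C:6](C1CC1)=[N:10]/C)=[C:9]=[O:8].[C-:5]#[O+:1]`

Read from left to right, both reactions drawn here are of one class: each is a loss of carbon monoxide from a pyrrole-2,3-dione to an imidoylketene.

Same in the trifluoromethyl member and the cyclopropyl member: a five-membered ring of C3, C6, N10, C5 and C9, with a methyl group on N10 and a methyl ester group on C3. C3-C6 is drawn as the ring's double bond. C5, carrying O1, is the amide carbonyl on N10; C9 is the ketone carbonyl between C5 and C3.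

Two bonds break in each reaction, N10-C5 and C5-C9, and the drawing has no bond forming between atoms that were apart. That cuts C5 out of the ring with O1 still on it, and what remains is an open chain running from N10 through C6 and C3 to C9. Along that chain the bonding is redrawn: N10-C6 rises to a double bond, C9-C3 rises to a double bond, and C3-C6 drops to a single bond. C5-O1 ends as the triple bond of carbon monoxide.

The one change between the members is the group on C6: a trifluoromethyl group in the trifluoromethyl member, a cyclopropyl ring in the cyclopropyl member. C6 is an end of neither breaking bond. It sits next to N10, which loses its bond to C5, and it is an end of both N10-C6 and C3-C6. The bond from C6 to the group is a single bond on both sides of each arrow.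

Each member gives carbon monoxide and an imidoylketene: C3 and C9 form the ketene unit, the ester group stays on C3, and C6 keeps its group and carries the imine double bond to N10, which keeps its methyl group.

Both members' barriers are counted from the reactant at its lowest located minimum; one set of geometries, from the gas phase, serves both media; electronic energy and the level B3LYP-D3(BJ)/def2-SVP apply to every barrier here; two barriers that lie 1.0 kcal/mol or less apart count as too close to call.

The trifluoromethyl member's barrier stands at 43.3 kcal/mol and the cyclopropyl member's at 46.7 kcal/mol in the gas phase; between the two lies a gap of 3.4 kcal/mol, the trifluoromethyl member being the lower.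

In a conductor-like polarizable continuum model of acetonitrile one finds a barrier of 47.0 kcal/mol for the trifluoromethyl member and of 53.0 kcal/mol for the cyclopropyl member; the trifluoromethyl member's is the lower by 6.0 kcal/mol.

Between the gas phase and the conductor-like model of acetonitrile the two barriers move by +3.7 kcal/mol (the trifluoromethyl member) and +6.3 kcal/mol (the cyclopropyl member); with its sign, as the cyclopropyl member's barrier less the trifluoromethyl member's, the gap reads +3.4 kcal/mol and then +6.0 kcal/mol: a move of 2.6 kcal/mol.

Among 202 counted pairs that 139 reactions of the class form, a gap moves by 0.7 kcal/mol in the median where a barrier moves by 5.0 kcal/mol (sizes alone), and by 1.6 kcal/mol or less in eight pairs of ten; where the gap is called in the gas phase, in 139 pairs, the order holds in the conductor-like model of acetonitrile in 125, turns in none and is too close to call in 14; this pair is one of those counted.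

If a further pair of this class is in question, the estimate of the gap in the conductor-like model of acetonitrile is the gap in the gas phase, to within 1.6 kcal/mol in eight cases of ten; the barriers themselves move at least twice as far: 5.0 kcal/mol in the median against 0.7 kcal/mol; these numbers leave aside how near the continuum model comes to the truth.

The gap of this pair moves by 2.6 kcal/mol, which lies beyond the 1.6 kcal/mol that covers eight cases of ten; and the order stands: the lower barrier is the trifluoromethyl member's in the gas phase and in the conductor-like model of acetonitrile.

How often such an estimate holds was counted on some computed cases of the class; for further cases it may hold less often.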